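`Clc1ccc([C@@H:7]([CH:8]=[CH2:6])[S:2][C:4]#[N:1])cc1>>Clc1ccc(/[CH:7]=[CH:8]/[CH2:6][N:1]=[C:4]=[S:2])cc1`

`C1CCC([C@@H:7]([CH:8]=[CH2:6])[S:2][C:4]#[N:1])C1>>C1CCC(/[CH:7]=[CH:8]/[CH2:6][N:1]=[C:4]=[S:2])C1`

The two reactions drawn here belong to one class: read from left to right, each is a [3,3]-sigmatropic rearrangement of an allylic cyanate or thiocyanate to an isocyanate or isothiocyanate.

The single change between the two structures is the group on C7: the 4-chlorophenyl member carries a benzene ring with chlorine para to the point of attachment, and the cyclopentyl member carries a saturated five-membered carbon ring. Everything else in the two reactants is the same. C7 bears one hydrogen, the sulfur S2 of a thiocyanate group, and a vinyl group in which C8 is double-bonded to the terminal methylene carbon C6. S2 is bonded to C4, and C4 is triple-bonded to N1. In both reactions N1-C6 forms and S2-C7 breaks, in the same step. At the transition state the reacting atoms form a ring of six atoms: N1, C4, S2, C7, C8 and C6. C4-S2 rises to a double bond, C7-C8 rises to a double bond, and C8-C6 drops to a single bond. N1-C4, triple in the reactant, is double in the product. The varied group thus sits directly on a reacting atom, C7, at one end of the breaking S2-C7 bond. The products are allylic isothiocyanates: N1 is bonded to the methylene carbon C6, C4 is double-bonded to both N1 and S2, and the C7-C8 double bond, drawn trans, keeps the varied group on C7.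

The barriers are given at B3LYP-D3(BJ)/def2-SVP, in the gas phase, all of them; at 1.0 kcal/mol or less a gap counts as too close to call; one set of geometries, from B3LYP-D3(BJ)/def2-SVP, serves both kinds of energy, and the harmonic frequencies come from there too; the two barriers have the same kind of zero: the reactant at its lowest located minimum; the free energies are for 298.15 K, each molecule taken as an ideal gas at 1 atm.

For the 4-chlorophenyl member the barrier in electronic energy is 11.8 kcal/mol, for the cyclopentyl member it is 16.3 kcal/mol; the 4-chlorophenyl member's is the lower by 4.5 kcal/mol.

The 4-chlorophenyl member comes to a barrier of 12.6 kcal/mol in free energy, the cyclopentyl member to one of 17.1 kcal/mol: the two lie 4.5 kcal/mol apart, and the 4-chlorophenyl member has the lower barrier.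

The change from electronic energy to free energy moves the 4-chlorophenyl member's barrier by +0.8 kcal/mol and the cyclopentyl member's by +0.8 kcal/mol: taken as the cyclopentyl member's barrier less the 4-chlorophenyl member's, the gap is +4.5 kcal/mol before the change and after, the same to the tenth.

With 209 pairs of 152 reactions of this class counted, the median size of a barrier's move is 0.6 kcal/mol, that of a gap's move 0.4 kcal/mol; 1.1 kcal/mol or less is the move of eight gaps in ten; among the 143 pairs with a called gap in electronic energy the order is the same in free energy for 127, the other way round for none and too close to call for 16; this pair is among those counted.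

Should a further pair of this class come up, what the gap is in electronic energy serves as the estimate in free energy, and eight of ten stay within 1.1 kcal/mol of that; a barrier by itself moves by 0.6 kcal/mol in the median, more than a gap (0.4 kcal/mol) but less than twice as far; the 1.1 kcal/mol comes from the spread of the gaps' moves and says nothing of the error of the harmonic treatment.

For this pair the gap's move is 0.0 kcal/mol: within the 1.1 kcal/mol that covers eight cases of ten; the 4-chlorophenyl member has the lower barrier in electronic energy and in free energy alike: the order holds.

How often such an estimate holds was counted on some computed cases of the class; for further cases it may hold less often.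

The electronic barriers are better taken from ωB97M-V/def2-TZVP, which on the same geometries gives 22.5 kcal/mol for the 4-chlorophenyl member and 24.8 kcal/mol for the cyclopentyl member.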